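`C[B:7](C)[C@H:1]1[CH:4]=[CH:2][CH:9]=[C:3]1F`

Which bonds change in this boryl-substituted fluorocyclopentadiene, and how high is the barrier of the step?

Start with what the drawing gives you. On the left, C1 is the saturated ring carbon: it bears a hydrogen and the dimethylboryl group, whose boron is B7, and its neighbour C3 bears the fluorine, in the step `C[B:7](C)[C@H:1]1[CH:4]=[CH:2][CH:9]=[C:3]1F>>C[B:7](C)[C@@H:4]1[CH:1]=[C:3](F)[CH:9]=[CH:2]1`.

The step drawn here, read from left to right, is a [1,5]-sigmatropic shift of a boryl group around a cyclopentadiene ring.

Read round the ring of the reactant. It has five carbons, in the order C1, C4, C2, C9, C3 and back to C1. Two double bonds stand in it, C4-C2 and C9-C3, joined by the single bond C2-C9. C1 lies between the two ends of that diene, bonded to C4 on one side and to C3 on the other. Each of C4, C2 and C9 bears one hydrogen, while C3 bears the fluorine and no hydrogen. Boron B7 carries two methyl groups and is bonded to a single ring carbon, C1.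

Now the changes. B7-C4 forms and B7-C1 breaks, so the boron exchanges one ring carbon for the adjacent one. Around the ring, C1-C3 rises to a double bond and C2-C9 rises to a double bond, while C4-C2 drops to a single bond and C9-C3 drops to a single bond. The two methyl groups remain on B7, and the fluorine remains on C3.

The product is a new cyclopentadiene: C4 is its saturated carbon, bearing a hydrogen and the dimethylboryl group, and C1, which now bears only its hydrogen, stands between C4 and the fluorine-bearing C3.

B3LYP-D3(BJ)/def2-SVP for energies, geometries and harmonic frequencies alike, an ideal gas at 298.15 K and 1 atm; in this class one molecule passes through the saddle point, and barriers count from the reactant at its lowest located minimum. From electronic to Gibbs free energy a barrier adds three changes: zero-point energy, thermal enthalpy, and entropy times minus the temperature. This reaction's barrier: 3.5 kcal/mol in electronic energy, 4.7 kcal/mol in free energy; the correction is +1.2 kcal/mol. One molecule keeps its translation and nearly all its rotation: the entropy term alone comes to +1.8 kcal/mol. 46 reactions of the class are counted: their median correction is +0.8 kcal/mol, and four of five run from +0.3 kcal/mol to +1.2 kcal/mol; here it lies at the upper end of that range. Adding 0.8 kcal/mol to the electronic barrier of each of these reactions gave the one in free energy to within 0.5 kcal/mol in at least four cases in five: the margin to keep. Here: 3.5 kcal/mol plus 0.8 kcal/mol makes 4.3 kcal/mol, against 4.7 kcal/mol computed: 0.4 kcal/mol apart, inside the margin.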